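Put yourself in the seat of somebody who sees only two drawings, `C[CH:2](C)/[C:3]([C-:5]=[NH2+:9])=[N:7]/N` and `C[CH:2](C)[C:5](=[C:3]=[N:7]N)[NH2:9]`, and has to say what happens between them. The forecaster thought at once of a shift of a carbon group from one atom to its neighbour. The forecaster pictured a bridged arrangement in which C2 would be partly bonded to both termini.

Let us read the drawings ourselves before we go on with that reasoning. In the reactant the isopropyl carbon C2 is attached to C3. C3 carries a double bond to N7 and a single bond to C5. C5 is drawn with a formal negative charge, and its neighbour N9 with a formal positive one. In the product C2 is attached to C5, N9 is a plain amino nitrogen, and C3 stands in the middle of two cumulated double bonds. What has to happen, then? C2-C5 forms and C2-C3 breaks. C5-N9 drops to a single bond, and C5-C3 rises to a double bond.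

Now back to the forecaster. It reasoned that turning a charge-separated molecule into a neutral one should release energy. From that release the forecaster inferred that the transition state would be early. The breaking bond was expected to be only somewhat stretched, and the forming bond was expected to be still long. What about the height of the barrier? The forecaster argued that an alkyl carbon should migrate less readily than hydrogen or an aryl group. The forecaster thought that the two methyl groups on C2 would be a further burden on the bridged geometry. Against this, it reasoned that the release of energy should help, and that the charge-bearing terminus C5 and the origin C3 should suit such a migration. The forecaster concluded that the barrier should be neither small nor prohibitive.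

So much for what the drawings suggest to a mind with no computer at hand. You can now go through the calculation item by item, starting with the geometry. The three atoms C2, C3 and C5 form the ring of the transition state, and the bonds to the two nitrogens lie outside it. How long is the new bond there? The optimised saddle point has a C2-C5 distance of 2.01 Å at the transition state, against a C2-C5 distance of 1.52 Å at the product end of the path. On this length, the blind forecast of 2.10 Å for C2-C5 at the transition state came out 0.09 Å too long, which counts as a hit. And the old bond? It starts from a C2-C3 distance of 1.53 Å at the reactant end of the path, and the saddle point shows a C2-C3 distance of 1.98 Å at the transition state. The forecast of 1.88 Å for C2-C3 came out 0.10 Å too short, which counts as a hit.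

Next you ask how high the saddle point stands. A word on conventions is needed here: unless something else is named, an energy here is an electronic energy at ωB97M-V/def2-TZVP on geometries from B3LYP-D3(BJ)/def2-SVP in the gas phase, and a barrier is counted from the minimum at the reactant end of the path. For the migration of C2 the calculation finds a 44.0 kcal/mol barrier in electronic energy above the minimum at the reactant end of the path at ωB97M-V/def2-TZVP//B3LYP-D3(BJ)/def2-SVP in the gas phase. As for that height, the blind forecast of 27.0 kcal/mol for the barrier in electronic energy above the minimum at the reactant end of the path at ωB97M-V/def2-TZVP//B3LYP-D3(BJ)/def2-SVP in the gas phase came out 17.0 kcal/mol too low. The whole step comes with a -13.0 kcal/mol reaction energy in electronic energy between the minima at the two ends of the path at ωB97M-V/def2-TZVP//B3LYP-D3(BJ)/def2-SVP in the gas phase.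

The remaining question is where on the way from reactant to product the saddle point lies. Lengths alone are a crude ruler for that, and bond orders serve you here; the charges are IAO charges and the bond orders are of Wiberg's kind, in the IAO basis, at B3LYP-D3(BJ)/def2-SVP. The migrating carbon shows a C2-C5 bond order of 0.40 at the transition state and a C2-C3 bond order of 0.41. How far has each bond come on its own scale? For the new bond, C2-C5 has covered 39% of the way to its product bond order, and for the old one, C2-C3 has covered 58% of the way to its product bond order. The rest of the frame has a C5-N9 bond order of 1.29, a C5-C3 bond order of 1.53 and an N7-C3 bond order of 1.82. Does the path show any pause between these changes? In the computed path, along the path the bonds change in one stage, with a synchronicity of 0.81 at the transition state. Put the two ring bonds on one scale and on average the two forming and breaking bonds stand at 49% of their change in bond order at the transition state. That brings you to the position of the saddle point: the blind forecast that the transition state would be early does not hold: this is a central transition state.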